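The bond to make and the bonds to break are named by the atom labels of this drawing: `C[N+:5](=[CH2:8])[C-:3](C(F)(F)F)[C:7](C(F)(F)F)=[O:2]>>C[N:5]1[CH2:8][O:2][C:7](C(F)(F)F)=[C:3]1C(F)(F)F`. The step drawn here, read from left to right, is a ring closure of an acyl azomethine ylide to a 4-oxazoline. C8-O2 is the one new bond, and it closes the ring. No bond between two atoms is gone outright: N5-C8 drops to a single bond, C7-O2 drops to a single bond, and C3-C7 rises to a double bond. On the left stands an open-chain molecule with separated formal charges, plus on N5 and minus on C3. N5 carries a methyl group and is double-bonded to C8, a methylene end with two hydrogens. C3 bears a trifluoromethyl group and is joined to C7. C7 carries a second trifluoromethyl group and the carbonyl oxygen O2, which makes this end a trifluoromethyl ketone. On the right stands a neutral molecule with no formal charges. It is a five-membered ring holding one nitrogen and one oxygen. In it C8 is a methylene carbon between N5 and O2, and O2 is an ether oxygen on C7. The ring double bond joins the two carbons that bear the trifluoromethyl groups, with C3 attached to N5 and C7 attached to O2. The two levels differ in how the energy is computed, not in the structures: the geometries are those of B3LYP-D3(BJ)/def2-SVP; all energies are electronic energies in the gas phase; reaction energies are differences between the reactant and the product, each at its lowest located minimum. This step's reaction energy reads -11.9 kcal/mol at M06-2X/def2-TZVP and -13.1 kcal/mol at ωB97M-V/def2-TZVP: a shift of -1.2 kcal/mol. For this class (55 counted steps), shifts run from -1.5 kcal/mol to -0.7 kcal/mol in eight cases of ten, with a median of -1.2 kcal/mol; among those counted, this step lies inside that span. With a further step of this class in hand, the class's rule gives that step's reaction energy at ωB97M-V/def2-TZVP as the one at M06-2X/def2-TZVP less 1.2 kcal/mol, with a margin of 0.5 kcal/mol, as far as that span reaches from the median; it is the shift's spread that the margin measures: how near either level comes to the true value is another matter. On this step -11.9 kcal/mol less 1.2 kcal/mol gives -13.1 kcal/mol, which is the value computed at ωB97M-V/def2-TZVP to the tenth; without the median shift the two values lie 1.2 kcal/mol apart.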